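I start with the ring of six reacting atoms in `CC(=O)O/[CH:5]=[CH:3]/[CH:6]=[CH2:4].CO/[CH:1]=[CH:2]/C#N>>CO[C@H:1]1[CH2:4][CH:6]=[CH:3][C@H:5](OC(C)=O)[C@@H:2]1C#N`. I walk round it: C1, C2, C5, C3, C6, C4. Two bonds form, C4-C1 and C5-C2. C1-C2 drops to a single bond. C4-C6 drops to a single bond. C3-C5 drops to a single bond. C6-C3 rises to a double bond. The step drawn here, read from left to right, is a Diels-Alder reaction. The transition state is endo, with the cyano group as the reference group.

Now the open questions. How high is the barrier? Which barrier do I mean, when one saddle point carries several numbers? What do I count it in, and from where?

I fix a convention first. Unless something else is named, barriers are counted from the separated molecules and given in electronic energy, in the gas phase, at ωB97M-V/def2-TZVP//B3LYP-D3(BJ)/def2-SVP. I begin with the bare electronic energy. The step carries a barrier of 23.2 kcal/mol at ωB97M-V/def2-TZVP//B3LYP-D3(BJ)/def2-SVP in the gas phase, in electronic energy, above the separated molecules. That is my anchor.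

Next I bring in zero-point energy. With it I write down a barrier of 24.6 kcal/mol at ωB97M-V/def2-TZVP//B3LYP-D3(BJ)/def2-SVP in the gas phase, in electronic energy with zero-point energy, above the separated molecules.

Enthalpy is my next stop. The enthalpy of activation is the enthalpy difference between the saddle point and the starting molecules, with zero-point energy, thermal energy and the pressure-volume term all counted in. For this saddle point I note a barrier of 23.8 kcal/mol at ωB97M-V/def2-TZVP//B3LYP-D3(BJ)/def2-SVP in the gas phase, in enthalpy, above the separated molecules.

Free energy comes next, and I treat every mode as harmonic. I get a barrier of 38.2 kcal/mol at ωB97M-V/def2-TZVP//B3LYP-D3(BJ)/def2-SVP in the gas phase, in free energy (harmonic, 1 atm), above the separated molecules. Then I swap that treatment for the one that handles the low modes after Grimme. I record a barrier of 39.0 kcal/mol at ωB97M-V/def2-TZVP//B3LYP-D3(BJ)/def2-SVP in the gas phase, in free energy (low modes after Grimme, 1 atm), above the separated molecules.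

One thing remains on this line: the standard state. I move it, first with the harmonic modes. That leaves a barrier of 36.3 kcal/mol at ωB97M-V/def2-TZVP//B3LYP-D3(BJ)/def2-SVP in the gas phase, in free energy (harmonic, 1 M), above the separated molecules. With the low modes after Grimme, I have a barrier of 37.1 kcal/mol at ωB97M-V/def2-TZVP//B3LYP-D3(BJ)/def2-SVP in the gas phase, in free energy (low modes after Grimme, 1 M), above the separated molecules.

Now the other question. Where does the count start? Up to here every value starts from the separated molecules. The two partners also meet in a complex, and that complex is a zero of its own. How far apart do the two zeros lie? Counted from the complex of the two partners the barrier in electronic energy at B3LYP-D3(BJ)/def2-SVP in the gas phase is 7.6 kcal/mol higher than counted from the separated molecules. The depth of the complex is no sharp number here: in a double-zeta basis close partners borrow each other's basis functions, and that lowers both the complex and the transition state by a few kcal/mol against the separated molecules.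

I return to the complex as my zero. From it I take a barrier of 28.2 kcal/mol at ωB97M-V/def2-TZVP//B3LYP-D3(BJ)/def2-SVP in the gas phase, in electronic energy, above the complex of the two partners. Then I turn to free energy and stay at the complex. That gives a barrier of 30.9 kcal/mol at ωB97M-V/def2-TZVP//B3LYP-D3(BJ)/def2-SVP in the gas phase, in free energy (harmonic, 1 M), above the complex of the two partners.

Where does the step lead? The step shows a -25.3 kcal/mol reaction energy at B3LYP-D3(BJ)/def2-SVP in the gas phase, in electronic energy, between the minima at the two ends of the path. The step has a -31.6 kcal/mol reaction energy at ωB97M-V/def2-TZVP//B3LYP-D3(BJ)/def2-SVP in the gas phase, in electronic energy, between the minima at the two ends of the path.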